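Trust nothing yet but the drawing: `C/[N:6]=[CH:7]/[O:3][c:8]1ccc(Oc2ccccc2)cn1>>C[N:6]([CH:7]=[O:3])[c:8]1ccc(Oc2ccccc2)cn1`. What sits on the reacting atoms? N6 carries a methyl group and a double bond to C7. C7 bears one hydrogen and a single bond to O3. O3 links C7 to C8, a carbon of the pyridine ring that stands right beside the ring nitrogen. A phenoxy group sits on the ring carbon opposite C8. On the right of the arrow, N6 holds the methyl group, C7 and C8, and O3 stands on C7 as a carbonyl oxygen. So C8-N6 forms, C8-O3 breaks, O3-C7 rises to a double bond and C7-N6 drops to a single bond. As drawn, from left to right, this step is a Chapman rearrangement.

What might one expect from the structures alone? The forecaster reasoned that the short chain from N6 through C7 and O3 to C8 would give both changing bonds poor overlap. It judged the barrier from that poor overlap. The forecaster reasoned that the ring nitrogen would absorb charge as N6 added to C8, so C8-N6 should form ahead of any lengthening of C8-O3. The transition state should lie roughly midway. The path should run as a single passage with no hidden intermediate.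

Now to the path itself. The setting, unless another is named: electronic energy, B3LYP-D3(BJ)/def2-SVP, the gas phase, with a barrier measured from the minimum at the reactant end of the path. The charges are IAO charges and the bond orders are of Wiberg's kind, in the IAO basis.

Where does the transition state lie? The transition state comes at 36% of the stretch of the path in which the bonds change. And what do C8-N6 and C8-O3 look like at that point? At 36% of the stretch of the path in which the bonds change, the electronic energy at B3LYP-D3(BJ)/def2-SVP in the gas phase is 39.5 kcal/mol above the minimum at the reactant end of the path, with C8-N6 at 1.85 Å (bond order 0.48), C8-O3 at 1.73 Å (0.53). The blind forecast that the transition state would be central holds: early or late is judged here by the bond orders: on average the two forming and breaking bonds have come 45% of their way at the transition state (early under 40%, late over 60%), which makes it central; the place on the way, in per cent of the stretch, is a second measure.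

Does C8-N6 really run ahead of C8-O3 at the top? C8-N6 and C8-O3 are about equally far along at the transition state. How far apart are the midpoints of the two bonds? C8-N6 reaches half of its change at 39% of the stretch of the path in which the bonds change, and C8-O3 reaches half of its change at 40% of that stretch. On the sequence: the blind forecast that C8-N6 would change before C8-O3 along the path stays open: the calculation does not settle it.

One more doubt: does the path break into stages? The forecast that the path would run in one stage holds: along the path the bonds change in one stage.

How high is the climb to that saddle point? In the calculation it comes to a 40.9 kcal/mol barrier above the minimum at the reactant end of the path, in electronic energy at ωB97M-V/def2-TZVP//B3LYP-D3(BJ)/def2-SVP in the gas phase. Beside it stands a 39.5 kcal/mol barrier above the minimum at the reactant end of the path, in electronic energy at B3LYP-D3(BJ)/def2-SVP in the gas phase. The blind forecast of 33.0 kcal/mol for the barrier in electronic energy above the minimum at the reactant end of the path at B3LYP-D3(BJ)/def2-SVP in the gas phase came out 6.5 kcal/mol too low.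

Is anything left of C8-O3 near the close of the stretch? At 97% of the stretch of the path in which the bonds change, the electronic energy at B3LYP-D3(BJ)/def2-SVP in the gas phase is 8.5 kcal/mol below the minimum at the reactant end of the path, with C8-N6 at 1.44 Å (bond order 0.95), C8-O3 at 2.45 Å (0.01). The point at 97% of that stretch is not the path's end: its energy stands 16.5 kcal/mol above the minimum at the product end of the path. The calculation arrives at a reaction energy that comes to -25.0 kcal/mol between the minima at the two ends of the path, in electronic energy at B3LYP-D3(BJ)/def2-SVP in the gas phase.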